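Which bonds have to be made and which lost, label by label, when you read this reaction: `C/[N:1]=[N+:9](\C)[N-:5]C(=O)C(F)(F)F.C[CH:8]=[CH2:3]>>C[N:1]1[N:9](C)[N:5](C(=O)C(F)(F)F)[C@@H:8](C)[CH2:3]1`? The step drawn here, read from left to right, is a 1,3-dipolar cycloaddition of an azimine to an alkene. Two bonds form, as you can read off the drawing: N1-C3 and N5-C8. Is any bond lost outright? None is, as drawn; N1-N9 drops to a single bond, and C3-C8 drops to a single bond. Now take the molecules one at a time. What is the dipole? It is `C/[N:1]=[N+:9](\C)[N-:5]C(=O)C(F)(F)F`, a chain of three nitrogens: N1 at one end, with a methyl group and a double bond to N9; N9 in the middle, with its own methyl group and the formal positive charge; N5 at the other end, with the formal negative charge and a carbonyl group that carries a trifluoromethyl group. And the alkene? That is propene, `C[CH:8]=[CH2:3]`: C3 is its methylene end, and C8 bears a hydrogen and a methyl group. What do you get on the other side? The product `C[N:1]1[N:9](C)[N:5](C(=O)C(F)(F)F)[C@@H:8](C)[CH2:3]1` is a saturated ring of five atoms, three nitrogens and two carbons, and it carries no formal charge. And what has C8 become? A stereocentre, as drawn.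

Both levels are run on one set of geometries, from B3LYP-D3(BJ)/def2-SVP; a reaction energy is the difference between the separate, relaxed molecules of the two sides; all energies are electronic energies in the gas phase. From M06-2X/def2-TZVP to ωB97M-V/def2-TZVP this step's reaction energy goes from -49.0 kcal/mol to -50.6 kcal/mol: the reaction energy shifts by -1.6 kcal/mol. Among the 232 steps counted for this class, the shift has its median at -2.1 kcal/mol; -2.6 kcal/mol to -1.2 kcal/mol holds eight of ten; among those counted, this step lies inside that span. For a further step of this class, the class's rule gives that step's reaction energy at ωB97M-V/def2-TZVP as the one at M06-2X/def2-TZVP less 2.1 kcal/mol; 0.9 kcal/mol is the margin, as far as that span reaches from the median; the margin tells how well the one level can stand in for the other in this class, not how accurate either is. Worked on this step, -49.0 kcal/mol less 2.1 kcal/mol makes -51.1 kcal/mol, against -50.6 kcal/mol at ωB97M-V/def2-TZVP; the two values lie 0.5 kcal/mol apart, inside the margin.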